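What the forecaster had before it in this case was confined to the structures, the bonds that change, the level, the medium and the question asked; it saw no number from the calculation. The step as drawn is `CO[Si](OC)(OC)[C@@H:2]([O:8][CH:3]=[CH2:6])[CH:5]=[CH2:4]>>CO[Si](OC)(OC)/[CH:2]=[CH:5]/[CH2:4][CH2:6][CH:3]=[O:8]`. The step drawn here, read from left to right, is a Claisen-type [3,3]-sigmatropic rearrangement of an allyl vinyl or allyl aryl ether, sulfide or amine.

Read from the drawing, C2 carries the trimethoxysilyl group, O8 and a vinyl group made up of C5 and C4, while O8 also bears a second vinyl group made up of C3 and C6. The bond O8-C2 breaks and C6-C4 forms. In the same step C3-O8 rises to a double bond and C2-C5 rises to a double bond, while C6-C3 drops to a single bond and C5-C4 drops to a single bond. The product is an aldehyde with a silyl-bearing double bond at the far end of its chain. The reacting atoms form a ring of six atoms, and the transition state under discussion is a boat, in which these six atoms lie roughly as in the boat form of cyclohexane.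

From these structures the forecaster reasoned, mistakenly, that silicon on C2 would act as a strong donor toward positive character developing at that carbon; silicon's strong donor effect is toward positive charge on a β carbon, not on the carbon that bears the silicon. It expected this supposed silyl stabilisation to lower the barrier relative to a plain allyl vinyl ether. It expected eclipsing and poorer orbital overlap in the boat to raise the barrier again. The forecaster argued that the supposed silyl donor would push formation of C6-C4 toward the product side of the path, leaving the new bond still open at the saddle point. It expected O8-C2 to be stretched at the same point, with the carbon-oxygen bond lost early. The forecaster concluded that these two bonds and an exothermic overall step would make the transition state central.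

The energies come next. Unless something else is named, an energy here is an electronic energy at ωB97M-V/def2-TZVP on geometries from B3LYP-D3(BJ)/def2-SVP in the gas phase and a barrier is counted from the reactant at its lowest located minimum. The calculation assigns the step a -21.3 kcal/mol reaction energy at ωB97M-V/def2-TZVP//B3LYP-D3(BJ)/def2-SVP in the gas phase, in electronic energy, between the reactant and the product, each at its lowest located minimum. The computed profile has a barrier of 33.9 kcal/mol at ωB97M-V/def2-TZVP//B3LYP-D3(BJ)/def2-SVP in the gas phase, in electronic energy, above the reactant at its lowest located minimum. The blind forecast of 28.0 kcal/mol for the barrier in electronic energy above the reactant at its lowest located minimum at ωB97M-V/def2-TZVP//B3LYP-D3(BJ)/def2-SVP in the gas phase lies 5.9 kcal/mol under the calculated value.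

On the forming bond, the optimised structure has a C6-C4 distance of 2.54 Å at the transition state. The forecast of 2.30 Å for C6-C4 is 0.24 Å shorter than the calculated value. For comparison, the path closes with a C6-C4 distance of 1.55 Å at the product end of the path. The breaking bond starts from an O8-C2 distance of 1.43 Å at the reactant end of the path and stands at an O8-C2 distance of 2.02 Å at the transition state. The forecast of 1.95 Å for O8-C2 is 0.07 Å shorter than the calculated value and counts as a hit.

For the progress of the bonds, the bond orders are of Wiberg's kind, in the IAO basis and the charges are IAO charges, at B3LYP-D3(BJ)/def2-SVP. The computed structure shows a C6-C4 bond order of 0.24 at the transition state and an O8-C2 bond order of 0.37. Around the ring stand a C3-O8 bond order of 1.39 and a C2-C5 bond order of 1.37. Elsewhere in the ring come a C6-C3 bond order of 1.56 and a C5-C4 bond order of 1.59. Expressed as progress, C6-C4 has made 24% of its change in bond order, and O8-C2 has made 61% of its change in bond order. On average the two forming and breaking bonds stand at 42% of their change in bond order, with a synchronicity of 0.57 at the transition state. Along the path O8-C2 changes before C6-C4. As for the position of the transition state along the path, the blind forecast that the transition state would be central holds: the saddle point is central.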